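Student: Which bonds change when this ketene meets this alkyne, and what sits at the atoms that react?

Tutor: Let us read the groups off the drawing: `c1ccc(O[C:3]([CH:6]=[C:8]=[O:2])=[O:4])cc1.C[C:5]#[CH:10]>>C[c:5]1[c:8](=[O:2])[cH:6][c:3](Oc2ccccc2)[o:4][cH:10]1`.

The step drawn here, read from left to right, is a [4+2] cycloaddition of an alpha-oxoketene with an alkyne to a 4H-pyran-4-one.

On the left stands `[O:2]=[C:8]=[CH:6][C:3](=[O:4])Oc1ccccc1`. Its C3 is the carbonyl carbon of a phenyl ester: it carries the phenoxy group and is doubly bonded to O4. Next to C3 lies C6, a carbon with one hydrogen. C6 is doubly bonded to the ketene carbon C8, and C8 is doubly bonded to O2. The second molecule, `[CH:10]#[C:5]C`, is propyne. Its triple bond joins C5, which carries the methyl group, to C10, which carries a hydrogen.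

Two bonds form. The ester oxygen O4 meets the hydrogen-bearing alkyne carbon: O4-C10 forms. The ketene carbon meets the methyl-bearing alkyne carbon: C8-C5 forms. In the drawing of the product, O4-C3 drops to a single bond, C3-C6 rises to a double bond, and C6-C8 drops to a single bond. C10-C5 goes from a triple bond to a double bond.

The product `Cc1coc(Oc2ccccc2)cc1=O` holds a six-membered ring with one oxygen in it, and the methyl group stands beside the ring carbonyl.

No structure was relaxed in a solvent model: each such model acts on the gas-phase geometries as they are; the barriers told here are electronic energies, all at B3LYP-D3(BJ)/def2-SVP; the zero of every barrier is the separated molecules.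

This step's barrier stands at 18.5 kcal/mol in the gas phase and at 20.0 kcal/mol in a conductor-like polarizable continuum model of toluene: the change of medium shifts the barrier by +1.5 kcal/mol.

With 277 steps of this class counted, this change of medium moves the barrier by +1.4 kcal/mol in the median; +0.8 kcal/mol to +1.8 kcal/mol covers eight of ten steps; this step is one of the counted; it lies within that span.

For a further step that belongs to this class, the barrier in the gas phase plus 1.4 kcal/mol serves as the estimate of the one in the conductor-like model of toluene; that estimate has a margin of 0.6 kcal/mol (so far does the span reach from its median); such a margin leaves the continuum model's own error aside.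

Worked through for this step, 18.5 kcal/mol plus 1.4 kcal/mol equals 19.9 kcal/mol; the barrier computed in the conductor-like model of toluene is 20.0 kcal/mol, a distance of 0.1 kcal/mol, inside the margin; the barrier in the gas phase, left as it is, lies 1.5 kcal/mol from the value computed in the conductor-like model of toluene. B3LYP-D3(BJ)/def2-SVP puts this step's gas-phase barrier too low: on the same geometries ωB97M-V/def2-TZVP gives 26.6 kcal/mol.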